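Start with what is drawn. One partner is `c1ccc([C:1]#[N+:9][S-:8])cc1`: a phenyl ring sits on C1, C1 is bonded to N9, and N9 is bonded to S8, the end of the chain, with a formal plus on N9 and a formal minus on S8. The other partner is `C/[CH:7]=[CH:5]/OC(F)(F)F`: a double bond between C7 and C5, a methyl group on C7, a trifluoromethoxy group on C5 and one hydrogen on each of those two carbons. Each end of the chain, C1 and S8, has to find a partner among the two alkene carbons, and there are exactly two ways to pair them up.

One pairing: `c1ccc([C:1]#[N+:9][S-:8])cc1.C/[CH:7]=[CH:5]/OC(F)(F)F>>C[C@H:7]1[C:1](c2ccccc2)=[N:9][S:8][C@@H:5]1OC(F)(F)F`. Here C1-C7 forms and S8-C5 forms, and the oxygen-bearing carbon ends up bonded to sulfur. Its name is the trifluoromethoxy-bearing carbon at sulfur path. The other pairing: `c1ccc([C:1]#[N+:9][S-:8])cc1.C/[CH:7]=[CH:5]/OC(F)(F)F>>C[C@H:7]1[S:8][N:9]=[C:1](c2ccccc2)[C@@H:5]1OC(F)(F)F`. Here C1-C5 forms and S8-C7 forms, and the oxygen-bearing carbon ends up bonded to the phenyl-bearing carbon. This one goes by the name trifluoromethoxy-bearing carbon at carbon path. Each product is a five-membered ring with sulfur and nitrogen bonded to each other.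

The forecaster reasoned that S8 would be the nucleophilic end of the chain and C1 the electrophilic end. It thought that the fluorines would drain the oxygen lone pairs but leave a mild enol-ether polarisation. The forecaster expected that C7 would be the better nucleophile of the alkene, and that C5 would be the carbon able to bear positive charge. It reasoned that C1 should therefore reach for C7 and that S8 should close onto C5. The forecaster argued that the other pairing would put the trifluoromethoxy group next to the phenyl-bearing carbon and ask S8 to bond to a carbon with no charge-stabilizing group. The forecaster expected that the trifluoromethoxy-bearing carbon at sulfur path would have the lower barrier.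

What follows is electronic energy at ωB97M-V/def2-TZVP on geometries from B3LYP-D3(BJ)/def2-SVP in the gas phase, with each barrier counted from the separated molecules, wherever nothing else is named. As to the two barriers, the blind forecast that the trifluoromethoxy-bearing carbon at sulfur path would have the lower barrier does not hold: the barrier in electronic energy above the separated molecules at ωB97M-V/def2-TZVP//B3LYP-D3(BJ)/def2-SVP in the gas phase on the trifluoromethoxy-bearing carbon at carbon path, 11.1 kcal/mol, and that on the trifluoromethoxy-bearing carbon at sulfur path, 11.8 kcal/mol, are about the same. The gap itself: the barrier in electronic energy above the separated molecules at ωB97M-V/def2-TZVP//B3LYP-D3(BJ)/def2-SVP in the gas phase of the trifluoromethoxy-bearing carbon at sulfur path and that of the trifluoromethoxy-bearing carbon at carbon path lie 0.7 kcal/mol apart, which counts as about the same. The trifluoromethoxy-bearing carbon at carbon path and the trifluoromethoxy-bearing carbon at sulfur path lie too close to name a winner.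

That leaves the transition states to look at, one path at a time. Charges are IAO charges and bond orders are Wiberg bond orders in the IAO basis, at B3LYP-D3(BJ)/def2-SVP. The transition state is early in both paths. Take the new bonds on the trifluoromethoxy-bearing carbon at sulfur path: C1-C7 has made 33% of its change in bond order at the transition state of the trifluoromethoxy-bearing carbon at sulfur path, and S8-C5 has made 26% of its change in bond order. The same question goes to the trifluoromethoxy-bearing carbon at carbon path: C1-C5 has made 30% of its change in bond order at the transition state of the trifluoromethoxy-bearing carbon at carbon path, and S8-C7 has made 28% of its change in bond order. C1-C5 and S8-C7 are about equally far along at the transition state of the trifluoromethoxy-bearing carbon at carbon path.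

Now the chain ends, set side by side. At the carbon end, the charge on C1 at the transition state of the trifluoromethoxy-bearing carbon at carbon path, 0.12 e, and that at the transition state of the trifluoromethoxy-bearing carbon at sulfur path, 0.11 e, are about the same. At the sulfur end, the charge on S8 at the transition state of the trifluoromethoxy-bearing carbon at carbon path, 0.04 e, is more positive than that at the transition state of the trifluoromethoxy-bearing carbon at sulfur path, 0.00 e. The alkene carbons need a look too. One transition state has C5 with a charge of 0.05 e at the transition state of the trifluoromethoxy-bearing carbon at sulfur path beside C7 with a charge of -0.19 e. The other has C5 with a charge of -0.01 e at the transition state of the trifluoromethoxy-bearing carbon at carbon path beside C7 with a charge of -0.12 e.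

Then the two products: the reaction energy in electronic energy between the separate, relaxed molecules of the two sides at ωB97M-V/def2-TZVP//B3LYP-D3(BJ)/def2-SVP in the gas phase on the trifluoromethoxy-bearing carbon at sulfur path, -52.1 kcal/mol, is lower than that on the trifluoromethoxy-bearing carbon at carbon path, -50.6 kcal/mol. Finally, one more pair of barriers to keep beside the first: the barrier in electronic energy above the separated molecules at B3LYP-D3(BJ)/def2-SVP in the gas phase on the trifluoromethoxy-bearing carbon at carbon path, 6.6 kcal/mol, and that on the trifluoromethoxy-bearing carbon at sulfur path, 6.4 kcal/mol, are about the same.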